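`O=[C:9]1[CH:2]=[C:6](c2ccoc2)[C@H:7]1Cl`

Notes to self on one small ring. Start with the groups: C7 carries a chlorine and a hydrogen, C6 carries a furan ring, C2 carries only a hydrogen, and C9 is the carbonyl carbon, bonded to both C2 and C7. The reaction as drawn is `O=[C:9]1[CH:2]=[C:6](c2ccoc2)[C@H:7]1Cl>>O=[C:9]=[CH:2]/[C:6](c1ccoc1)=[CH:7]/Cl`. The left side is a cyclobutenone: a four-membered carbon ring with a ketone and one ring double bond. The right side has lost that ring and holds the same atoms, so this is the isomerisation of one neutral molecule, with no partner and no leaving group.

Which bond has to go? One bond breaks outright, C9-C7, the ring bond between the carbonyl carbon and the chlorine-bearing carbon. No new bond forms between atoms that were apart. The rest is bookkeeping along the same carbons: C9-C2 rises to a double bond, C2-C6 drops to a single bond, and C6-C7 rises to a double bond. Along the opened chain the atoms run C9, C2, C6, C7, with the oxygen at the C9 end and the chlorine at the C7 end. C9 ends up as the central carbon of a ketene, double-bonded to the oxygen on one side and to C2 on the other. C6 keeps the furan ring and becomes the branch point between the ketene arm and the alkene. C7 is a stereocentre on the left and an alkene carbon on the right, and as drawn its chlorine lies trans to the ketene arm across C6-C7. The furan ring bears no label, and none of its bonds changes.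

Energies are electronic, at B3LYP-D3(BJ)/def2-SVP; the barrier is counted from the minimum at the reactant end of the path; each number in a solvent rests on single points at the gas-phase geometries and is set against the gas phase; 0.5 kcal/mol or less counts as about the same. For this ring opening the calculation gives a barrier of 23.3 kcal/mol in the gas phase. In acetonitrile the conductor-like model raises the barrier by 2.1 kcal/mol and SMD raises it by 2.7 kcal/mol. In toluene the conductor-like model raises the barrier by 1.1 kcal/mol and SMD raises it by 1.8 kcal/mol. Of the two solvents in the conductor-like model, acetonitrile gives the higher barrier, by 1.0 kcal/mol. By charge is meant the IAO charge. The labelled atoms are the carbons of the drawn cyclobutenone ring, C9, C2, C6 and C7: C9-C7 breaks, C9-C2 rises to a double bond, C6-C7 rises to a double bond, and C2-C6 drops to a single bond. At the transition state the labelled atoms bear 0.22 e more charge, signs aside, than at the reactant end of the path. In every 100 steps computed alike whose labelled atoms bear over 0.10 e more charge, signs aside, at the transition state, acetonitrile in the conductor-like model lowers the barrier in 64, raises it in 16 and leaves it about the same in 20: this step belongs to the 16 with the higher barrier; in SMD acetonitrile raises this step's barrier.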